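A: Take the reacting centres in `c1cc(c2ccccc2c1)NC(NCCn1nnc2c([nH]c[n:8]c21)=O)=S.C([CH2:9][Br:1])=C>>c1c2cccc(NC(NCCn3nnc4c(=O)[nH]c[n+:8](c43)[CH2:9]C=C)=S)c2ccc1.[Br-:1]`. C9 is a methylene carbon carrying Br1 and a vinyl group. N8 is a ring nitrogen with no hydrogen, bonded to a ring carbon bearing one hydrogen and to a fusion carbon shared with the five-membered ring.

B: And the long side chain with the thiocarbonyl and naphthyl groups?

A: It stands on the ring nitrogen bonded to that same fusion carbon, and none of its bonds changes in the drawing.

B: Then what has to change?

A: N8-C9 forms and C9-Br1 breaks. The product ring carries a positive charge on N8, and bromide stands apart as an anion. The change drawn is an SN2 attack on an alkyl halide by the ring nitrogen of a pyridine-type ring.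

B: How long are the two bonds at the saddle point, and how straight is the line through C9?

A: The optimised structure has 1.96 Å for N8-C9 and 2.60 Å for C9-Br1 in the transition state, with N8-C9-Br1 at 158° at the transition state. Beside these, the computation shows C9-Br1 at 1.97 Å in the path's first minimum and N8-C9 at 1.50 Å in the path's last minimum.

B: What do the bond orders say?

A: Here, GFN2-xTB yielded the Wiberg bond orders and the charges. The two bonds come out with a bond order of 0.34 for N8-C9 in the transition state and a bond order of 0.44 for C9-Br1.

B: Which partner gives electrons to the other?

A: The substrate has given up charge at the transition state, and the allyl bromide has taken up charge at the transition state.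

B: How high is the step?

A: The neural network potential OrbMol v2 produced coordinates and energies. On energies, barriers start from the complex of the two partners, in gas-phase electronic energy, save where noted. For this step the computation finds a barrier of 32.4 kcal/mol. The path was traced from a single initial conformer. The potential imitates ωB97M-V with def2-TZVPD.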